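In `CC[C:4]1=[CH:3][CH:5]=[CH:8]C1.COC(=O)C[CH:9]=[O:7]>>CC[C@:4]12C[C@H:8]([CH:5]=[CH:3]1)[O:7][C@@H:9]2CC(=O)OC`, C4-C9 and C8-O7 are the two bonds that have to be made. On the drawn structures, C4-C3 drops to a single bond, C5-C8 drops to a single bond, C9-O7 drops to a single bond, and C3-C5 rises to a double bond. C4 carries the ethyl group, and C9 carries the methylene that leads to the ester group. As drawn, from left to right, this step is a hetero-Diels-Alder reaction of a diene with a heterodienophile. At the transition state the reacting atoms C4, C3, C5, C8, O7 and C9 form a ring of six atoms, and the arrangement is endo.

How high is the barrier of this step? From which starting point is it counted, and how far does the figure move when another method is applied to the same structures? What follows is electronic energy at ωB97M-V/def2-TZVP on geometries from B3LYP-D3(BJ)/def2-SVP in the gas phase, with each barrier counted from the separated molecules, wherever nothing else is named. This step has a barrier of 17.1 kcal/mol above the separated molecules, in electronic energy at ωB97M-V/def2-TZVP//B3LYP-D3(BJ)/def2-SVP in the gas phase.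

What does the count look like once the two partners have come together? Here the same saddle point carries a barrier of 23.1 kcal/mol above the complex of the two partners, in electronic energy at ωB97M-V/def2-TZVP//B3LYP-D3(BJ)/def2-SVP in the gas phase. How far apart do the two zeros lie on the method that produced the geometries? Counted from the complex of the two partners the barrier in electronic energy at B3LYP-D3(BJ)/def2-SVP in the gas phase is 8.4 kcal/mol higher than counted from the separated molecules. One caution: in a basis of this size each partner borrows the other's basis functions once the two are close, which lowers the complex and the transition state by a few kcal/mol against the separated molecules (basis-set superposition).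

The method is the next thing to vary, with every structure kept. What does each method give for this one saddle point? Keeping the structures of the saddle point and of the minima on both sides as B3LYP-D3(BJ)/def2-SVP gave them, the barrier in electronic energy above the separated molecules in the gas phase is 13.2 kcal/mol at B3LYP-D3(BJ)/def2-SVP, 12.0 kcal/mol at B3LYP-D3(BJ)/6-31G(d), 14.2 kcal/mol at PBE0-D3(BJ)/def2-TZVP, 17.8 kcal/mol at ωB97X-D/6-311+G(d,p) and 17.1 kcal/mol at ωB97M-V/def2-TZVP. How far does each shift go against the method of the geometries? For the first comparison, with B3LYP-D3(BJ)/def2-SVP as the reference, B3LYP-D3(BJ)/6-31G(d)//B3LYP-D3(BJ)/def2-SVP gives a barrier, counted from the separated molecules, that is 1.2 kcal/mol lower, in electronic energy in the gas phase. For the second, with B3LYP-D3(BJ)/def2-SVP as the reference, PBE0-D3(BJ)/def2-TZVP//B3LYP-D3(BJ)/def2-SVP moves the barrier, counted from the separated molecules, by no more than 1.0 kcal/mol, in electronic energy in the gas phase: the two values count as about the same. For the third, with B3LYP-D3(BJ)/def2-SVP as the reference, ωB97X-D/6-311+G(d,p)//B3LYP-D3(BJ)/def2-SVP gives a barrier, counted from the separated molecules, that is 4.6 kcal/mol higher, in electronic energy in the gas phase.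

Where does the step lead? In `CC[C@@:4]12[CH:3]=[CH:5][C@@H:8](C1)[O:7][C@@H:9]2CC(=O)OC` the five-membered carbon ring of the diene is still there, and a bridge through O7 and C9 now links C8 to C4. The step ends with a -7.9 kcal/mol reaction energy between the minima at the two ends of the path, in electronic energy at ωB97M-V/def2-TZVP//B3LYP-D3(BJ)/def2-SVP in the gas phase. The same minima give a -3.1 kcal/mol reaction energy between the minima at the two ends of the path, in electronic energy at B3LYP-D3(BJ)/def2-SVP in the gas phase.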